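The forecaster's first thought went to the ring in `CCCc1ccc(-[n:4]2[n:7][n:5][c:9](C)[n:2]2)cc1>>CCCc1ccc([N-:4][N+:2]#[C:9]C)cc1.[N:7]#[N:5]`. The step drawn here, read from left to right, is a loss of dinitrogen from a 2,5-disubstituted tetrazole to a nitrile imine. The tetrazole ring carries the propylphenyl group on N4 and the methyl group on C9. Breaking C9-N5 and N4-N7 sets N7 and N5 free as dinitrogen and leaves the chain of N4, N2 and C9 on the aryl ring.

The forecaster reasoned that the ring would give up its delocalization before the very strong triple bond of dinitrogen had formed. It reasoned that the nitrile imine left behind would be a high-energy dipole with separated charge. The step should therefore be clearly uphill, and the transition state should sit late with both breaking bonds already long. The forecaster expected help from the substituents. It thought the aryl group on N4 could spread the negative charge building there, and that the methyl group on C9 could steady the carbon. That help should stay limited, because the two ring bonds would have to break largely ahead of the formation of the triple bond. It inferred a barrier figure from these costs and this help. On the lengths, the forecaster expected C9-N5 to stretch the more of the two, since C9 would gain a triple bond to N2 as it let go of N5. It thought N4-N7 would keep some partial bonding for longer, since N4 should be reluctant to take full negative charge until the dipole had nearly formed.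

Now to the calculation. What follows is electronic energy at ωB97M-V/def2-TZVP on geometries from B3LYP-D3(BJ)/def2-SVP in the gas phase wherever nothing else is named, with each barrier counted from the minimum at the reactant end of the path. The path has a single stage. The calculation arrives at a barrier of 47.4 kcal/mol in electronic energy above the minimum at the reactant end of the path at ωB97M-V/def2-TZVP//B3LYP-D3(BJ)/def2-SVP in the gas phase. The blind forecast of 40.0 kcal/mol for the barrier in electronic energy above the minimum at the reactant end of the path at ωB97M-V/def2-TZVP//B3LYP-D3(BJ)/def2-SVP in the gas phase lies 7.4 kcal/mol under the calculated value. Between the ring `CCCc1ccc(-n2nnc(C)n2)cc1` and the products `CC#[N+][N-]c1ccc(CCC)cc1` and `N#N` stands a reaction energy in electronic energy between the minima at the two ends of the path at ωB97M-V/def2-TZVP//B3LYP-D3(BJ)/def2-SVP in the gas phase that comes to 21.8 kcal/mol.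

Geometry comes next, beginning with the carbon-nitrogen bond of the breaking pair. The optimised structures have C9-N5 measuring 1.36 Å at the reactant end of the path and C9-N5 measuring 1.78 Å at the transition state. The forecast of 2.05 Å for C9-N5 is 0.27 Å longer than the calculated value. For the other breaking bond the structures give N4-N7 measuring 1.33 Å at the reactant end of the path and N4-N7 measuring 2.19 Å at the transition state. The forecast of 1.85 Å for N4-N7 is 0.34 Å shorter than the calculated value.

A second reading of the same structures comes from the electrons: by bond order is meant the Wiberg bond order in the IAO basis, by charge the IAO charge, at B3LYP-D3(BJ)/def2-SVP. The breaking pair appears as C9-N5 with a bond order of 0.53 at the transition state and N4-N7 with a bond order of 0.31. Beside them stand C9-N2 with a bond order of 1.90 and N7-N5 with a bond order of 2.51. The atoms that leave as dinitrogen carry charges too, beginning with N7 with a charge of -0.10 e at the reactant end of the path and N7 with a charge of -0.04 e at the transition state. Its partner has N5 with a charge of -0.21 e at the reactant end of the path and N5 with a charge of -0.06 e at the transition state.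

Progress along the breaking bonds comes next. C9-N5 has covered 60% of the way to its product bond order, and N4-N7 has covered 76% of the way to its product bond order. Along the path C9-N5 lags behind N4-N7. The forecaster's guess that C9-N5 would stretch the more and N4-N7 would keep partial bonding for longer does not hold. On average the two breaking bonds stand at 68% of their change in bond order at the transition state. The blind forecast that the transition state would be late holds: the transition state is late.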